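How does the step `C[C:3](=[O:7])[C@@H:4](C(F)(F)F)[SiH:8](C)C>>C/[C:3]([O:7][SiH:8](C)C)=[CH:4]/C(F)(F)F` run along its path, and how high is its barrier?

On C4 sit a trifluoromethyl group, a hydrogen and the silicon atom Si8, which carries two methyl groups and one hydrogen. Next to C4 stands the carbonyl carbon C3, which bears a methyl group and a double bond to O7. In the product `C/[C:3](=[CH:4]/C(F)(F)F)[O:7][SiH:8](C)C`, Si8 sits on O7 and a double bond joins C3 and C4. So the Si8-O7 bond forms, the Si8-C4 bond breaks, C3-O7 drops to a single bond and C4-C3 rises to a double bond.

The step drawn here, read from left to right, is a 1,3-shift of a silyl group from carbon to oxygen.

The forecaster pictured Si8 bridging C4 and O7 in one continuous stage, with a single transition state and no intermediate. The forecaster reasoned that silicon would readily expand its coordination. It expected O7 to begin bonding to Si8 before Si8-C4 had broken appreciably, so that Si8-O7 would change earlier along the path. The forecaster expected a downhill step, which should pull the transition state toward the reactant side. It reasoned that stretching the carbon-silicon bond should keep the transition state central. The forecaster expected the trifluoromethyl group on C4 to tolerate the negative character gathering there, which should lower the barrier.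

For the energies that come next, unless something else is named, an energy here is an electronic energy at B3LYP-D3(BJ)/def2-SVP in the gas phase, and a barrier is counted from the minimum at the reactant end of the path. By bond order is meant the Wiberg bond order in the IAO basis, by charge the IAO charge.

Along the path the bonds to watch are Si8-O7 and Si8-C4, and at 2% of the stretch of the path in which the bonds change the electronic energy at B3LYP-D3(BJ)/def2-SVP in the gas phase is 10.5 kcal/mol above the minimum at the reactant end of the path, with Si8-O7 at 2.53 Å (bond order 0.06), Si8-C4 at 1.98 Å (0.77).

Where does the transition state lie? The transition state comes at 54% of the stretch of the path in which the bonds change. The blind forecast that the transition state would be central holds: judged by how far the bond changes have come at the transition state, 55% on average (under 40% early, over 60% late), the transition state is central; the per cent of the stretch says where it lies on the way, which is another measure.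

How high does that point stand? The calculation gives a barrier of 29.6 kcal/mol in electronic energy above the minimum at the reactant end of the path at ωB97M-V/def2-TZVP//B3LYP-D3(BJ)/def2-SVP in the gas phase. The path's own profile has a barrier of 33.2 kcal/mol in electronic energy above the minimum at the reactant end of the path at B3LYP-D3(BJ)/def2-SVP in the gas phase. The blind forecast of 31.0 kcal/mol for the barrier in electronic energy above the minimum at the reactant end of the path at B3LYP-D3(BJ)/def2-SVP in the gas phase came out 2.2 kcal/mol too low.

Do Si8-O7 and Si8-C4 change together or one after the other? Si8-O7 is half changed at 51% of the stretch of the path in which the bonds change, and Si8-C4 is half changed at 51% of that stretch. At the transition state, Si8-C4 and Si8-O7 are about equally far along. As for the sequence, the blind forecast that Si8-O7 would change before Si8-C4 along the path stays open: the calculation does not settle it. On the shape of the profile, the forecast that the path would run in one stage holds: the path runs in one stage.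

The next bond to look at is Si8-C4, and at 74% of the stretch of the path in which the bonds change the electronic energy at B3LYP-D3(BJ)/def2-SVP in the gas phase is 26.0 kcal/mol above the minimum at the reactant end of the path, with Si8-O7 at 1.83 Å (bond order 0.58), Si8-C4 at 2.59 Å (0.11). The point at 74% of that stretch is not the path's end: its energy stands 34.0 kcal/mol above the minimum at the product end of the path. The step has a -8.0 kcal/mol reaction energy in electronic energy between the minima at the two ends of the path at B3LYP-D3(BJ)/def2-SVP in the gas phase.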